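In the step `C[O:5][C:6][CH2:4]C1OCCO1>>C[O:5]/[CH:6]=[CH:4]\C1OCCO1`, one bond has to be made, H4-C6, and one has to be broken, H4-C4. As drawn, from left to right, this step is a 1,2-shift of hydrogen in a singlet carbene.

The reactant, `C[O:5][C:6][CH2:4]C1OCCO1`, is a carbene with a methoxy group on the carbene carbon. That carbon, C6, is drawn with two neighbours and no hydrogen: O5, which carries the methyl group, and C4. C4 is a saturated methylene carbon. Its four neighbours are C6, H4, a second hydrogen and a carbon of the ring substituent. That ring has five members, three carbons and two oxygens. Its point of attachment lies between the two oxygens and bears one hydrogen, which makes it an acetal carbon, and the two remaining ring carbons form a two-carbon bridge joining the oxygens. As drawn, no bond of the ring or of the methyl group is made or broken in this step.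

The atom that changes partners is H4, which leaves C4 for the adjacent C6. The second hydrogen on C4 stays where it is. Reactant and product are therefore isomers. The product, `C[O:5]/[CH:6]=[CH:4]\C1OCCO1`, is an enol ether, and it is new in two respects: the H4-C6 bond has formed, and C4-C6 rises to a double bond. C6 now bears the former H4, O5 and C4, while C4 bears one hydrogen, C6 and the ring. The methoxy group and the ring are drawn cis across that double bond.

Both barriers are electronic energies in the gas phase, counted from the reactant at its lowest located minimum, on geometries from B3LYP-D3(BJ)/def2-SVP. +0.4 kcal/mol: by so much this step's barrier moves from B3LYP-D3(BJ)/def2-SVP, 26.6 kcal/mol, to ωB97M-V/def2-TZVP, 27.0 kcal/mol. The 117 steps of its class computed alike show +0.8 kcal/mol in the median for that change, eight of ten between -0.7 kcal/mol and +2.2 kcal/mol: this step lies inside that span. What to allow for on a next step of this class computed alike: 1.5 kcal/mol around the barrier at B3LYP-D3(BJ)/def2-SVP with the class's median added, as in eight of ten or more of these steps. On this step itself 26.6 kcal/mol with the median added gives 27.4 kcal/mol, 0.4 kcal/mol from the 27.0 kcal/mol at ωB97M-V/def2-TZVP: within that allowance; taken as it is, the barrier at B3LYP-D3(BJ)/def2-SVP misses that at ωB97M-V/def2-TZVP by 0.4 kcal/mol; this step is itself among the 117 steps counted.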